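`n1n(C)c[cH:8][c:4]1[NH:9][C:1]([c:2]1[n:5]c(cc2[c:6]1[nH]cc2-c1ncccc1)C)=[O:7]`

I start with the C1-N9 bond, the one that turns. It joins the carbonyl carbon to the nitrogen that carries H9 and the pyrazole ring. `n1n(C)c[cH:8][c:4]1[NH:9][C:1]([c:2]1[n:5]c(cc2[c:6]1[nH]cc2-c1ncccc1)C)=[O:7]` What happens here is a turn about the carbon-nitrogen bond in an N-aryl amide. C1 also holds O7 and sits on C2 of the pyridine ring, beside the ring nitrogen N5. The source of both geometries and energies is OrbMol v2, which is a neural network potential.

The forecaster had a note on the starting form, the drawing and the kind of step, and no number. It took the start for the disfavoured cis-type arrangement of a secondary amide, with the pyrazole ring crowding the fused rings on C2 and probably twisting to cope. It placed the end well below the start, reasoning that the normal amide arrangement brought relief of crowding and a hydrogen-bonded contact from H9 to N5, while the pyrrole hydrogen could hold O7 at the same time. At the saddle point it pictured the nitrogen lone pair out of conjugation with the carbonyl and N9 pyramidalised, a cost eased somewhat because the aryl group already competed for that pair. It reasoned that the raised start had only part of that cost left to pay, and that the pyrrole contact to O7 could persist throughout. It also judged that the C1-N9 bond lost its partial double character at the saddle point and stretched.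

Now the calculation. I track the atoms around the bond first. H9 and C4 trade places: H9 is on the side of O7 in the first minimum, C4 in the second minimum. The dihedral angle O7-C1-N9-H9 moves from about 10° through 66° at the saddle to about 180°. The torsion angle O7-C1-N9-C4 reads -61° at the saddle, against about -165° in the first minimum and about 0° in the second minimum.

Energies next. The scale is gas-phase electronic energy, from the starting form, save where noted. I read off a 14.4 kcal/mol barrier in electronic energy. The path started from one initial conformer. For the barrier in electronic energy the guess stood at 11.5 kcal/mol, 2.9 kcal/mol too low. I also get a free energy barrier of 14.1 kcal/mol at 298 K and one atmosphere (low modes treated after Grimme). The end lies 10.1 kcal/mol below the start in electronic energy. The guess of -10.0 kcal/mol for end minus start in electronic energy proved 0.1 kcal/mol too high. In free energy at 298 K the end lies at -9.6 kcal/mol against the start. I log 24.5 kcal/mol in electronic energy for the reverse step.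

Then the bond itself. C1-N9 reads 1.43 Å at the saddle, against 1.36 Å in the first minimum and 1.35 Å in the second minimum. For the axis at the saddle point the guess was 1.44 Å, 0.01 Å too long. The angle sum at N9 goes from 359° in the first minimum to about 335° in the transition structure and to 360° in the second minimum. At the transition state both groups on N9 lean toward O7, one on each face of the carbonyl plane. C1-C2 is 1.50 Å in the first minimum, 1.49 Å at the saddle point and 1.50 Å in the second minimum.

Now the rings on either side. The tilt about C2-C1, counted from flat, goes from about 20° in the first minimum to about 0° at the saddle and to about 0° in the second minimum. A turn about N9-C4 comes with the motion. At the transition state the departure from flat about N9-C4 comes to about 45°; it is about 35° in the first minimum and about 0° in the second minimum. The distance H9···N5 reads 3.4 Å in the transition state, against 3.8 Å in the first minimum and 2.2 Å in the second minimum.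

I note where the numbers come from. OrbMol v2 was trained to match ωB97M-V/def2-TZVPD. I keep one caveat for the end. Only one of the two paths over the top was calculated.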